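Look at the drawing, `[CH:1]#[N+:8][S-:4].FC(F)(F)Oc1cccc([CH:6]=[O:2])c1>>FC(F)(F)Oc1cccc([C@@H:6]2[CH:1]=[N:8][S:4][O:2]2)c1`: the bonds to make are C1-C6 and S4-O2, and no bond is drawn as breaking outright. C6-O2 drops to a single bond, and C1-N8 is drawn triple on the left and double on the right.

The step drawn here, read from left to right, is a 1,3-dipolar cycloaddition of a nitrile sulfide to a carbonyl group. This way round is computed here as a rival to the other one; whether partners of these two kinds take it in an experiment is not said here. Partner A is `[CH:1]#[N+:8][S-:4]`, which bears C1, S4 and N8, and partner B is `[O:2]=[CH:6]c1cccc(OC(F)(F)F)c1`, which bears O2 and C6.

Now walk round the reacting atoms. C1 carries one hydrogen and is joined to N8. N8 stands between C1 and S4 and bears the formal positive charge, while S4 is the end atom of the chain and bears the formal negative charge. C6 is the aldehyde carbon: it carries one hydrogen, O2 and the benzene ring. The trifluoromethoxy group stands on that ring, meta to C6, and sits on no reacting atom. The product holds a five-membered ring. That ring runs C6, C1, N8, S4, O2 and back to C6, and C6 is drawn there as a stereocentre.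

Two new bonds have to close one ring, and that leaves practical questions. Which partner hands electrons to which? How long are the new bonds at the saddle point, and how far has each come? How high is the climb, and where does the step end?

Charges are IAO charges and bond orders are Wiberg bond orders in the IAO basis, at B3LYP-D3(BJ)/def2-SVP. Start with the electrons. Partner A has given up 0.22 e of charge at the transition state, and partner B has taken up 0.22 e of charge at the transition state. On the orbital side, the gap from the HOMO of partner B to the LUMO of partner A at B3LYP-D3(BJ)/def2-SVP, 6.8 eV, is larger than the gap from the HOMO of partner A to the LUMO of partner B at B3LYP-D3(BJ)/def2-SVP, 4.0 eV.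

Now the saddle point itself. The optimised structure has lengths of 1.95 Å for C1-C6 and 2.45 Å for S4-O2 at the transition state. The finished ring has C1-C6 at 1.53 Å at the product end of the path and S4-O2 at 1.73 Å.

How far has each new bond come? The bond order of C1-C6 at the transition state, 0.46, is larger than that of S4-O2, 0.29. C1-C6 has covered 47% of the way to its product bond order at the transition state, and S4-O2 has covered 34% of the way to its product bond order. The two forming bonds have made 41% of their change in bond order on average, with a synchronicity of 0.84 at the transition state. On the old multiple bonds, the same structure has a bond order of 2.07 for C1-N8 at the transition state and a bond order of 1.50 for C6-O2. The path runs in one stage, and this is a central transition state.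

With the geometry settled, the next thing to ask is the price of the step. Barriers are counted from the complex of the two partners; unless something else is named they are given in free energy (harmonic, 1 atm), in the gas phase, at ωB97M-V/def2-TZVP//B3LYP-D3(BJ)/def2-SVP. The calculation gives a barrier of 25.0 kcal/mol in free energy (harmonic, 1 atm) above the complex of the two partners at ωB97M-V/def2-TZVP//B3LYP-D3(BJ)/def2-SVP in the gas phase.

Does a surrounding medium move the climb? Going from the gas phase to the SMD (solvation model based on density) continuum model of acetonitrile at B3LYP-D3(BJ)/def2-SVP, in electronic energy, raises the barrier, counted from the complex of the two partners, by 1.6 kcal/mol.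

And where does the step end? The path closes with a -14.4 kcal/mol reaction energy in free energy (harmonic, 1 atm) between the minima at the two ends of the path at ωB97M-V/def2-TZVP//B3LYP-D3(BJ)/def2-SVP in the gas phase.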